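Student: What happens to a computed barrier on the way from electronic energy to free energy, and do two different reactions go through the same steps?

Tutor: Start from the drawings. `C[CH:3]1[O:11]N[C:1](=O)[CH:9]1N>>C/[CH:3]=[CH:9]/N.O=[C:1]1N[O:11]1` is the first reaction, and `N[c:4]1[cH:2][c:6](O)[nH][cH:12]1>>N[C:4]1=[CH:2][C@:6]2(O)N[C@H:12]12` is the second reaction. They share no molecule. We take them one at a time and then set them side by side.

What goes into the first reaction is `C[CH:3]1[O:11]N[C:1](=O)[CH:9]1N`. It is a ring of five atoms. Going round it you meet C3, which bears a methyl group, then the ring oxygen O11, then a nitrogen with one hydrogen, then the carbonyl carbon C1, and then C9, which bears an amino group and is bonded to C3. Now read the product side. Four atoms carry labels, and four bonds among them change. C9-C1 breaks, and the carbonyl carbon is cut off from the carbon chain. C3-O11 breaks, and the oxygen lets go of the carbon that bears the methyl group. C1-O11 forms, a new bond between two atoms that are both held by the ring nitrogen. C3-C9 rises to a double bond. Two molecules are there at the end. One is `C/[CH:3]=[CH:9]/N`, an open chain with a carbon-carbon double bond, the methyl group at one end and the amino group at the other. The other is `O=[C:1]1N[O:11]1`, a ring of three atoms made of the carbonyl carbon, the nitrogen and the oxygen. At the saddle point the reacting atoms C1, O11, C3 and C9 form a ring of four atoms. How high is the climb to that point, and from where is it counted?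

Each barrier is counted from the minimum at the reactant end of the path; all stand at ωB97M-V/def2-TZVP on geometries from B3LYP-D3(BJ)/def2-SVP in the gas phase. The frequencies at B3LYP-D3(BJ)/def2-SVP give the zero-point and thermal terms; the temperature is 298.15 K. The first reaction's barrier in kcal/mol: electronic energy 82.4; with zero-point energy 79.1; enthalpy 79.3; free energy (harmonic, 1 atm) 78.9; free energy (low modes after Grimme, 1 M) 78.9.

What goes into the second reaction is `N[c:4]1[cH:2][c:6](O)[nH][cH:12]1`. It is a pyrrole, again a ring of five atoms with a nitrogen that bears a hydrogen. C4 carries an amino group, C2 carries a hydrogen, C6 carries a hydroxy group and sits next to the ring nitrogen, and C12 sits on the other side of that nitrogen and is bonded to C4. Here too four atoms carry labels and four bonds among them change. C6-C12 forms, a new bond across the ring between the two carbons that flank the nitrogen. C6-C2 drops to a single bond, C4-C2 rises to a double bond, and C4-C12 drops to a single bond. None of the bonds breaks. The product `N[C:4]1=[CH:2][C@:6]2(O)N[C@H:12]12` is one molecule with two small rings that share the new bond. One ring has three atoms, the nitrogen and its two carbon neighbours. The other has four atoms, all carbon, with one double bond in it. The amino and hydroxy groups stay where they were.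

For the second reaction, in kcal/mol: 81.0 in electronic energy, 78.8 with zero-point energy, 78.6 as an enthalpy, 79.0 as a free energy (harmonic, 1 atm), 79.0 as a free energy (low modes after Grimme, 1 M).

Now the two side by side, read off the drawings. Both start from a five-membered ring with a nitrogen bearing a hydrogen and with an amino group on a ring carbon. Both end with a three-membered ring that holds this nitrogen. One starting ring has an oxygen and a carbonyl group in it and is taken apart. The other has only carbon beside its nitrogen and is tied across. Counting molecules and looking for hydrogen among the reacting atoms, the first reaction's one reactant molecule ends as two molecules, the second reaction's stays one; in neither is a hydrogen among the atoms whose bonds form or break. Much else differs between them, and the drawings show it.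

What does zero-point energy do to each barrier? In the calculation, adding zero-point energy moves the first reaction's barrier by -3.3 kcal/mol and the second reaction's by -2.2 kcal/mol: the first reaction's step is the lower by 1.1 kcal/mol. And the step that comes after the enthalpy? From enthalpy to free energy (harmonic, 1 atm) the first reaction's barrier shifts by -0.4 kcal/mol and the second's by +0.4 kcal/mol: the two steps are about the same. Where do the two zero-point steps stand among many other computed reactions? For the reaction that opens its ring, -3.3 kcal/mol is the first reaction's zero-point step; the 1,588 computed reactions in which one molecule ends as more have a median of -4.2 kcal/mol, with the first tenth at -6.1 kcal/mol and the last at -2.3 kcal/mol: it lies between the two tenths. For the reaction that ties its ring across, among the 5,363 computed reactions in which one molecule stays one the zero-point step has a median of -2.2 kcal/mol and its first and last tenth at -3.9 kcal/mol and -0.9 kcal/mol: the second reaction's, -2.2 kcal/mol, lies between these two tenths. The fifth kind of energy also changes the standard state. Moving the standard state from 1 atm to 1 M leaves both free-energy barriers as they are: in each reaction one species goes in and one saddle point comes out. Where do the two barriers stand relative to each other at the two ends of the list? Computed side by side, the first reaction's barrier is the higher by 1.4 kcal/mol in electronic energy and the lower by 0.1 kcal/mol in free energy (low modes after Grimme, 1 M): the two have changed places. How often does a pair of this kind behave like this one? Here the zero-point step is the lower for the reaction whose molecule ends as more, as in 66 of 100 pairs of this kind.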